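`CC(=O)N(C)[C@H:7](C)[CH2:3][O:5][C:4](C)=[O:1]>>C[C:4]([OH:1])=[O:5].CC(=O)N(C)[C:7](C)=[CH2:3]`

`CN(C)C(=O)[C@@H:7](C)[CH2:3][O:5][C:4](C)=[O:1]>>C[C:4]([OH:1])=[O:5].CN(C)C(=O)[C:7](C)=[CH2:3]`

As drawn, from left to right, either reaction is an ester pyrolysis (syn elimination of an acid from a carboxylic or carbonic ester).

The reacting core stays the same in the acetyl(methyl)amino member and the dimethylcarbamoyl member. Each reactant is an acetate ester of a primary alcohol: the methylene carbon C3 carries the ester oxygen O5, O5 is bonded to the carbonyl carbon C4, and C4 carries the carbonyl oxygen O1 and a methyl group. C3 is bonded to C7, and C7 carries H7, a methyl group and the group that varies. In both reactions H7-O1 forms, H7-C7 breaks and C3-O5 breaks. C7-C3 rises to a double bond, O5-C4 rises to a double bond, and C4-O1 drops to a single bond. The one group that is changed sits on C7, an atom that loses its bond to H7 and becomes one end of the new double bond. In the acetyl(methyl)amino member this group is joined to C7 through nitrogen, which also bears a methyl group and an acetyl group. In the dimethylcarbamoyl member it is joined to C7 through a carbonyl carbon, which bears a dimethylamino group. Each reaction gives acetic acid, with the former H7 now on O1, and an alkene whose C7 carries the methyl group and the changed group and whose C3 is a terminal methylene.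

The zero of both barriers is the reactant at its lowest located minimum; the kind of energy and the level stay the same throughout: electronic energy, at B3LYP-D3(BJ)/def2-SVP; one set of geometries, from the gas phase, serves both media; gaps of 1.0 kcal/mol or less are left uncalled. The barriers in the gas phase are 50.5 kcal/mol for the acetyl(methyl)amino member and 48.6 kcal/mol for the dimethylcarbamoyl member: the two lie 1.9 kcal/mol apart, and the dimethylcarbamoyl member has the lower barrier. For the acetyl(methyl)amino member the barrier in a conductor-like polarizable continuum model of acetonitrile is 50.1 kcal/mol, for the dimethylcarbamoyl member it is 47.6 kcal/mol, a gap of 2.5 kcal/mol with the dimethylcarbamoyl member as the lower. The acetyl(methyl)amino member's barrier moves by -0.4 kcal/mol from the gas phase to the conductor-like model of acetonitrile, the dimethylcarbamoyl member's by -1.0 kcal/mol; the gap, the dimethylcarbamoyl member's barrier less the acetyl(methyl)amino member's, goes from -1.9 kcal/mol to -2.5 kcal/mol: a move of 0.6 kcal/mol. For the 157 pairs counted in this class, which 169 reactions make up, 0.6 kcal/mol is the median size of a barrier's move and 0.6 kcal/mol that of a gap's; eight of ten gaps move by 1.4 kcal/mol or less; the order that is called in the gas phase, in 105 pairs, stands in the conductor-like model of acetonitrile in 99, is turned round in none and is too close to call in 6; this pair is one of those counted. Turning to a further pair of the class, carry the gap over from the gas phase to the conductor-like model of acetonitrile unchanged and allow 1.4 kcal/mol, which covers eight cases of ten; the barriers themselves move no further in this class: 0.6 kcal/mol in the median against 0.6 kcal/mol; how true the continuum model is lies outside these numbers. The gap of this pair moves by 0.6 kcal/mol, which lies within the 1.4 kcal/mol of eight in ten; the dimethylcarbamoyl member has the lower barrier in the gas phase and in the conductor-like model of acetonitrile alike: the order holds.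

How often such an estimate holds was counted on some computed cases of the class; for further cases it may hold less often.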